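`O=[S:5]1(=O)[CH2:7][CH:9]=[C:1](c2ccc(F)cc2)[CH2:8]1>>O=[S:5]=O.Fc1ccc([C:1]([CH:9]=[CH2:7])=[CH2:8])cc1`

`O=[S:5]1(=O)[CH2:7][CH:9]=[CH:1][CH2:8]1>>O=[S:5]=O.[CH2:7]=[CH:9][CH:1]=[CH2:8]`

Taken from left to right as drawn, each of the two reactions is a cheletropic loss of sulfur dioxide from a 3-sulfolene to a diene.

The single change between the two structures is the group on C1: a 4-fluorophenyl ring in the 4-fluorophenyl member, a hydrogen atom in the hydrogen member. The left-hand side of each reaction holds one molecule, a five-membered ring of one sulfur and four carbons, with two oxygens on the sulfur. Going round the ring from the sulfur S5, the atoms are C7, C9, C1 and C8. The right-hand side of each reaction holds two molecules: sulfur dioxide, made up of S5 and its two oxygens, and an open chain of four carbons, C7, C9, C1 and C8 in that order. In both members C7-S5 and C8-S5 are gone, which leaves S5 with no bond to carbon. C7-C9 rises to a double bond, C1-C8 rises to a double bond, and C9-C1 drops to a single bond. The changed group stands on C1 on both sides, directly on an atom whose bonds change. C8 and C9 are the neighbours of C1; S5 and C7 lie further off from the group.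

For both members the reaction energy is taken between the separate, relaxed molecules of the two sides, right-hand side less left-hand side; the structures of reactants and products were optimised once, at B3LYP-D3(BJ)/def2-SVP, and their harmonic frequencies come from that level too; which member has the lower, that is the more negative, reaction energy is said only for differences above 1.0 kcal/mol; the reaction energies compared come from the single level B3LYP-D3(BJ)/def2-SVP, for the gas phase; the zero-point-corrected energy of a molecule is its electronic energy together with what its harmonic vibrations hold at absolute zero.

In electronic energy the 4-fluorophenyl member shows a reaction energy of 9.4 kcal/mol, the hydrogen member one of 6.0 kcal/mol, so that the hydrogen member lies 3.4 kcal/mol lower.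

The 4-fluorophenyl member's reaction energy in the zero-point-corrected energy amounts to 5.8 kcal/mol, the hydrogen member's to 2.2 kcal/mol: the hydrogen member is lower in reaction energy by 3.6 kcal/mol.

Subtracting the 4-fluorophenyl member's reaction energy from the hydrogen member's gives the energy of a formal exchange: the hydrogen member's reaction forwards, the 4-fluorophenyl member's backwards.

The 4-fluorophenyl member's reaction energy shifts by -3.6 kcal/mol between electronic energy and the zero-point-corrected energy; the hydrogen member's shifts by -3.8 kcal/mol; the difference was -3.4 kcal/mol and becomes -3.6 kcal/mol: a change of 0.2 kcal/mol.

From 286 reactions of this class 406 pairs were formed and counted: signs aside, the median is 3.5 kcal/mol for a reaction energy's shift and 0.2 kcal/mol for a difference's change, and 0.3 kcal/mol bounds the change in eight pairs out of ten; 299 pairs can be ranked in electronic energy, and in the zero-point-corrected energy the ranking is unchanged in 292, reversed in none and lost, as too close, in 7; the pairs counted for the class include this pair.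

In the case of one more pair from this class, no correction is applied: the difference in electronic energy is taken over in the zero-point-corrected energy, and eight times out of ten that misses by 0.3 kcal/mol or less; of the 299 ranked pairs the ranking survives in 292; one reaction energy alone shifts by 3.5 kcal/mol in the median, at least double the 0.2 kcal/mol of a difference; the counts compare one setting with the other and give no verdict on the harmonic treatment.

This pair: a change of 0.2 kcal/mol in the difference, within the 0.3 kcal/mol that covers eight pairs in ten; and the hydrogen member keeps the lower reaction energy from electronic energy to the zero-point-corrected energy.

How often such an estimate holds was counted on some computed cases of the class; for further cases it may hold less often.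

B3LYP-D3(BJ)/def2-SVP puts the electronic reaction energies too low: on the same geometries ωB97M-V/def2-TZVP gives +18.4 kcal/mol for the 4-fluorophenyl member and +16.6 kcal/mol for the hydrogen member.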